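On seeing `COc1ccc(/[CH:8]=[N+:3](/C)[O-:1])cc1.FC(F)[C:6]#[CH:7]>>COc1ccc([C@H:8]2[N:3](C)[O:1][C:6](C(F)F)=[CH:7]2)cc1`, the forecaster thought of a ring closing between the two ends of a dipole and the two alkyne carbons.

As drawn, from left to right, this step is a 1,3-dipolar cycloaddition of a nitrone to an alkyne.

Partner A is `COc1ccc(/[CH:8]=[N+:3](/C)[O-:1])cc1`, which bears O1, N3 and C8, and partner B is `[CH:7]#[C:6]C(F)F`, which bears C6 and C7.

I read the drawing before anything else. In partner A, N3 carries a positive formal charge, a methyl group and O1, and O1 carries the negative formal charge. C8 is double-bonded to N3 and holds the para-methoxyphenyl ring. In partner B, C7 is the terminal carbon with its hydrogen, and C6 holds the difluoromethyl group. Two bonds form: C8-C7 and O1-C6. C8-N3 drops to a single bond. C7-C6 is drawn triple on the left and double on the right. I count the ring of the product: O1, N3, C8, C7 and C6, five atoms. Good. I have three questions now: how high, how long, how far along.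

How high is the climb? The forecaster reasoned that an alkyne would be a poorer dipolarophile than an alkene. It reasoned that the nitrone would lose its conjugation with the aryl ring at the transition state. It expected a barrier somewhat above that of a strongly activated alkene.

How long are the two new bonds at the top? The forecaster thought that C8 would be the softer terminus with the larger coefficient. It assumed that the terminal carbon C7 would be unhindered. It judged that C8-C7 would be the more advanced bond. It expected O1-C6 to lag at the substituted carbon C6.

How far along is the saddle point? The forecaster judged that both distances would still be long there. It expected the alkyne to be only mildly bent. It concluded that the transition state should be early, since the cycloaddition should be exothermic.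

I turn to the calculation now, and I start again with the energy. Here the level is ωB97M-V/def2-TZVP//B3LYP-D3(BJ)/def2-SVP in the gas phase, energies are told in electronic energy and a barrier is measured from the separated molecules, save where something else is named. A first pass gives a barrier of 7.7 kcal/mol above the separated molecules, in electronic energy at B3LYP-D3(BJ)/def2-SVP in the gas phase. I want to know what that number is made of. The 16.2 kcal/mol of electronic energy to distort partner A, the 11.2 kcal/mol of electronic energy to distort partner B and the electronic interaction energy of -19.7 kcal/mol between them add up to the barrier of 7.7 kcal/mol in electronic energy above the separated molecules at B3LYP-D3(BJ)/def2-SVP in the gas phase. Which pair of frontier orbitals lies closer? The gap from the HOMO of partner A to the LUMO of partner B at B3LYP-D3(BJ)/def2-SVP, 5.2 eV, is smaller than the gap from the HOMO of partner B to the LUMO of partner A at B3LYP-D3(BJ)/def2-SVP, 7.2 eV.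

Now for the height of the step: the calculation gives a barrier of 11.8 kcal/mol above the separated molecules, in electronic energy at ωB97M-V/def2-TZVP//B3LYP-D3(BJ)/def2-SVP in the gas phase. The blind forecast of 17.0 kcal/mol for the barrier in electronic energy above the separated molecules at ωB97M-V/def2-TZVP//B3LYP-D3(BJ)/def2-SVP in the gas phase came out 5.2 kcal/mol too high. Beyond the saddle point, the step ends with a reaction energy that comes to -49.1 kcal/mol between the separate, relaxed molecules of the two sides, in electronic energy at ωB97M-V/def2-TZVP//B3LYP-D3(BJ)/def2-SVP in the gas phase.

I go to the geometry next. The path has a single stage. The optimised structure has C8-C7 at 2.19 Å at the transition state. The forecast of 2.20 Å for C8-C7 came out 0.01 Å too long, which counts as a hit. On the carbon-oxygen side, it has O1-C6 at 2.05 Å. The forecast of 2.40 Å for O1-C6 came out 0.35 Å too long. To judge those lengths I need the finished ring, which has C8-C7 at 1.51 Å at the product end of the path and O1-C6 at 1.36 Å.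

Now I ask how far the bonds have come. The charges are IAO charges and the bond orders are of Wiberg's kind, in the IAO basis, at B3LYP-D3(BJ)/def2-SVP. The saddle point carries C8-C7 with a bond order of 0.35 at the transition state and O1-C6 with a bond order of 0.33. C8-C7 stands at 35% of its change in bond order, and O1-C6 stands at 32% of its change in bond order. The two forming bonds have made 33% of their change in bond order on average, with a synchronicity of 0.95 at the transition state. Beside these stand C8-N3 with a bond order of 1.33 at the transition state, C7-C6 with a bond order of 2.46 and N3-O1 with a bond order of 1.20.

Charge is the last thing I check. Partner A has given up 0.08 e of charge at the transition state, and partner B has taken up 0.08 e of charge at the transition state. O1 holds -0.53 e on O1 at the reactant end of the path and -0.43 e on O1 at the transition state. That leaves the look of the saddle point.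

The blind forecast that the transition state would be early holds: the saddle point is early.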